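Let us put the step on the board and read it slowly: `C1CC1[N+:6](=[CH2:3])[O-:7].FC(F)[C:8](C(F)(F)F)=[O:1]>>FC(F)[C@:8]1(C(F)(F)F)[O:7][N:6](C2CC2)[CH2:3][O:1]1`.

Two bonds have to form, C3-O1 and O7-C8. In the drawing, C3-N6 drops to a single bond, O1-C8 drops to a single bond, and no bond is drawn as breaking. As drawn, from left to right, this step is a 1,3-dipolar cycloaddition of a nitrone to a carbonyl group. Partner A is `[CH2:3]=[N+:6]([O-:7])C1CC1`, which bears C3, N6 and O7, and partner B is `[O:1]=[C:8](C(F)F)C(F)(F)F`, which bears O1 and C8.

Now we look at what sits on the reacting atoms. C3 is a bare methylene end, with two hydrogens and N6 as its only heavy neighbour. N6 carries a formal positive charge and a cyclopropyl group, and O7 carries the formal negative charge. C8 is the carbonyl carbon, and it holds a difluoromethyl group and a trifluoromethyl group. The product keeps both of those groups on C8, and N6 keeps its cyclopropyl group, now with O7 and C3 as its other neighbours.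

That leaves us with questions on the board. Do the two new bonds form on a path with a single saddle point, or does an intermediate stand between them? How long are they at the saddle point, and how far has each come? Which partner gives electrons? How high is the climb, what does it cost to bend each partner into shape, and where does the step end?

The path runs in one stage. The optimised structure of the saddle point has C3-O1 at 2.01 Å and O7-C8 at 1.70 Å at the transition state. The closed ring has a C3-O1 distance of 1.44 Å at the product end of the path and an O7-C8 distance of 1.43 Å.

To follow the bonding itself, we note that the bond orders are of Wiberg's kind, in the IAO basis and the charges are IAO charges, at B3LYP-D3(BJ)/def2-SVP. The bond order of C3-O1 at the transition state, 0.35, is smaller than that of O7-C8, 0.59. The two bonds drawn double in the reactants show a bond order of 1.46 for C3-N6 at the transition state and a bond order of 1.37 for O1-C8. The two forming bonds have made 46% of their change in bond order on average, and this is a central transition state. Now the electrons: partner A has given up 0.27 e of charge at the transition state, and partner B has taken up 0.27 e of charge at the transition state.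

Then the energy. What follows is electronic energy at M06-2X/def2-TZVP on geometries from B3LYP-D3(BJ)/def2-SVP in the gas phase wherever nothing else is named, with each barrier counted from the separated molecules. The calculation gives a barrier in electronic energy above the separated molecules at M06-2X/def2-TZVP//B3LYP-D3(BJ)/def2-SVP in the gas phase that comes to -5.3 kcal/mol. Beside it stands a barrier in electronic energy above the complex of the two partners at M06-2X/def2-TZVP//B3LYP-D3(BJ)/def2-SVP in the gas phase that comes to 7.1 kcal/mol. Counted from the separated molecules this barrier is negative: the two first bind to a complex 12.4 kcal/mol below them, and the saddle point still lies below where they started.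

As for bending the partners into shape, the electronic distortion energy of partner A at B3LYP-D3(BJ)/def2-SVP in the gas phase, 23.5 kcal/mol, is larger than that of partner B, 19.2 kcal/mol. Against that cost stands an electronic interaction energy of -50.1 kcal/mol between the two distorted partners at the transition state at B3LYP-D3(BJ)/def2-SVP in the gas phase. The step ends with a reaction energy of -32.9 kcal/mol in electronic energy between the separate, relaxed molecules of the two sides at M06-2X/def2-TZVP//B3LYP-D3(BJ)/def2-SVP in the gas phase.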